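In `C/[N:6]=[C:3](\C(F)(F)F)[CH-:1][N+:2]#[C:5]c1ccccc1Cl>>C[n:6]1[c:3](C(F)(F)F)[cH:1][n:2][c:5]1-c1ccccc1Cl`, the bond to be made is C5-N6, and the bonds whose drawn order has to be rewritten are C5-N2, C3-N6 and C1-C3. As drawn, from left to right, this step is a ring closure of a C-imidoyl nitrile ylide to an imidazole. On the left stands an open chain with two formal charges. C1 carries one hydrogen and the negative charge, and it is bonded to C3 and to N2. N2 carries the positive charge and is joined to C5 by a triple bond. C5 bears an ortho-chlorophenyl ring. C3 bears a trifluoromethyl group and is joined to N6 by a double bond, and N6 bears a methyl group. The reacting ends of the chain are therefore C5 and N6, each with one substituent of its own.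

On the right stands a neutral molecule: a five-membered ring with two nitrogens in it, carrying the two substituents on neighbouring ring atoms and the aryl ring on the carbon between the nitrogens. No bond is gone outright; every link of the left side is still present on the right. The new bond C5-N6 closes the ring. With the ring written in localised bonds, C3-N6 drops to a single bond, C1-C3 rises to a double bond, and C5-N2, triple on the left, is a double bond on the right. In the product, C5 has N2, N6 and the aryl carbon as neighbours, and N6 has C3, C5 and the methyl carbon. The formal charges on C1 and N2 are gone.

All energies are electronic energies in the gas phase; the two levels differ in how the energy is computed, not in the structures: the geometries are those of B3LYP-D3(BJ)/def2-SVP; reaction energies are differences between the reactant and the product, each at its lowest located minimum. The reaction energy of this step is -61.9 kcal/mol at B3LYP-D3(BJ)/def2-SVP, -71.0 kcal/mol at ωB97M-V/def2-TZVP; the shift is -9.1 kcal/mol. Among the 77 steps counted for this class, the shift has its median at -7.2 kcal/mol; -8.3 kcal/mol to -6.1 kcal/mol holds eight of ten; among those counted, this step lies under that span. For a further step of this class, the reaction energy at ωB97M-V/def2-TZVP is estimated as the one at B3LYP-D3(BJ)/def2-SVP less 7.2 kcal/mol, usually to within 1.1 kcal/mol, that span's farthest reach from its median; the margin tells how well the one level can stand in for the other in this class, not how accurate either is. For this step the rule yields -61.9 kcal/mol less 7.2 kcal/mol, that is -69.1 kcal/mol; the value computed at ωB97M-V/def2-TZVP is -71.0 kcal/mol; the difference, 1.9 kcal/mol, is outside the margin; the rule aside, 9.1 kcal/mol separates the value at B3LYP-D3(BJ)/def2-SVP from the value at ωB97M-V/def2-TZVP.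

How often such an estimate holds was counted on some computed cases of the class; for further cases it may hold less often.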